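`[Pd:6]<-1(<-[C:3]2N(C(=C(N2C)C)C)C)([c:4]2c(c(ccc2)Cl)OCC(Nc2ccc3[nH]ncc3c2)=O)(<-[CH2:1]=[CH:2]1C(OC)=O)[Br:5]`

The methyl ester on C2, the chlorine and the ether chain on the aryl ring, the amide in that chain and the indazole at its far end all come through this step with their atoms joined as before. The step is drawn here: `[Pd:6]<-1(<-[C:3]2N(C(=C(N2C)C)C)C)([c:4]2c(c(ccc2)Cl)OCC(Nc2ccc3[nH]ncc3c2)=O)(<-[CH2:1]=[CH:2]1C(OC)=O)[Br:5]>>[Pd:6]1<-2([Br:5])(<-[c:4]3(c(c(Cl)cc[cH]23)OCC(Nc2cc3c([nH]nc3)cc2)=O)[CH2:1][C@H:2]1C(=O)OC)<-[C:3]1N(C(C)=C(C)N1C)C`

The step is the shift of an aryl carbon from palladium to a bound alkene. The alkene is methyl acrylate, with C1 as its unsubstituted methylene end and C2 as the carbon that carries the ester. Both geometries and energies were obtained with the neural network potential OrbMol v2. Reading the metal first, we find the aryl ring attached through C4, with the ether oxygen on the ring carbon beside C4 and the chlorine on the carbon after that. In the starting complex Pd6 carries a tetramethyl imidazolylidene carbene and bromide. As drawn, C4-C1 forms, Pd6-C1 breaks and Pd6-C4 loosens. In the end form C2 carries a hydrogen, the ester and a stereo mark, and it is bonded to Pd6, while C1 is a methylene link.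

The drawing leaves some matters open. Which ligand stands across the metal from which, at each end of the step? At the start C4 stands across Pd6 from Br5, at the end C2 from C3; rearranged forms were not computed. Where does the alkene lie in the starting complex? The alkene starts near the plane of the other ligands, so no turn from an upright form is in the barrier. What holds the moved ring to the metal in the end form? At the end the ring that moved is held side-on by Pd6, through C4 and a neighbouring carbon, drawn as two arrows.

The geometry then tells the rest. How far along is the new carbon-carbon link at the saddle point? C4-C1 is 1.97 Å at the top, against 2.85 Å at the outset and 1.52 Å at the finish. How firmly does the metal keep the aryl carbon on the way up? Pd6-C4 moves from 2.05 Å at the outset to 2.11 Å at the top. What becomes of the metal contact at the methylene end? Pd6-C1 is 2.32 Å at the outset, 2.34 Å at the top and 2.71 Å at the finish. What happens inside the former alkene unit? C2-C1 passes from 1.35 Å through 1.43 Å at the top to 1.53 Å. At the top Pd6-C2 is 2.11 Å, at the finish 2.08 Å. And what do the two ligands that stay on the metal do? At the top Pd6-C3 is 2.03 Å; it is 1.98 Å at the outset and 2.07 Å at the finish. At the top Pd6-Br5 stands at 2.45 Å; it is 2.51 Å at the outset and 2.43 Å at the finish.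

The energies come last. OrbMol v2 was fitted to ωB97M-V/def2-TZVPD, and a small network trained at that level on similar steps corrected the electronic energies. What does the step cost, and where does it end up? Counting starts at the first minimum, in gas-phase electronic energy. The step demands a climb of 18.6 kcal/mol to the saddle point. A single starting conformer stands behind the barrier. The second minimum sits 2.5 kcal/mol below the first. This is one step of the cycle, from a complex taken as formed.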